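`COC(=O)C[N+:8](=[CH2:3])[O-:7].COC(=O)C[C:9]#[CH:2]`

Trust nothing that cannot be pointed at, and begin with the drawing. The nitrone has a nitrogen, N8, with a formal positive charge, and O7 on it has the formal negative charge. C3 is a bare methylene end, double-bonded to N8, with no substituent of its own. The third bond from N8 goes to a methylene group that leads on to an ester group. In the alkyne, C2 is the terminal carbon and bears one hydrogen, while C9 bears a methylene group that leads on to a second ester group. Each ester group is thus held off by a methylene group, one from N8 and the other from C9. Drawn whole, the step is `COC(=O)C[N+:8](=[CH2:3])[O-:7].COC(=O)C[C:9]#[CH:2]>>COC(=O)C[N:8]1[CH2:3][C:9](CC(=O)OC)=[CH:2][O:7]1`.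

The step drawn here, read from left to right, is a 1,3-dipolar cycloaddition of a nitrone to an alkyne.

What must change can be read off as well. Two bonds form, C3-C9 and O7-C2. The double bond C3-N8 drops to a single bond. C9-C2, a triple bond on the left, stands as a double bond on the right. The drawn product holds a ring of five atoms, with N8 bonded to O7 and to C3.

The drawing ends there; for energies and distances the calculation has to be heard, on its own terms. For those terms, what follows is electronic energy at B3LYP-D3(BJ)/def2-SVP in the gas phase, with each barrier counted from the complex of the two partners, wherever nothing else is named. In the same way, the bond orders are of Wiberg's kind, in the IAO basis.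

Start with the atoms that have to bond. How far is C3 from C9, and O7 from C2? 2% of the way along the stretch of the path in which the bonds change, the electronic energy at B3LYP-D3(BJ)/def2-SVP in the gas phase lies 6.9 kcal/mol above the complex of the two partners; C3-C9 measures 2.71 Å (bond order 0.06), O7-C2 measures 2.48 Å (0.07).

Where on that stretch does the transition state lie? The transition state is reached at 41% of the stretch of the path in which the bonds change.

And how high is that saddle point? In the calculation it carries a 14.1 kcal/mol barrier at B3LYP-D3(BJ)/def2-SVP in the gas phase, in electronic energy, above the complex of the two partners, and beside it stands a 17.2 kcal/mol barrier at ωB97M-V/def2-TZVP//B3LYP-D3(BJ)/def2-SVP in the gas phase, in electronic energy, above the complex of the two partners.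

How far have the bond changes come at that point? Judged by how far the bond changes have come at the transition state, 30% on average (under 40% early, over 60% late), the transition state is early; the per cent of the stretch says where it lies on the way, which is another measure. The path runs in one stage.

Further along, what do C3-C9 and O7-C2 measure? 99% of the way along the stretch of the path in which the bonds change, the electronic energy at B3LYP-D3(BJ)/def2-SVP in the gas phase lies 34.0 kcal/mol below the complex of the two partners; C3-C9 measures 1.58 Å (bond order 0.95), O7-C2 measures 1.47 Å (0.98). From the point at 99% of that stretch the energy has 11.8 kcal/mol yet to fall to the minimum at the product end of the path. The calculation gives a -45.8 kcal/mol reaction energy at B3LYP-D3(BJ)/def2-SVP in the gas phase, in electronic energy, between the minima at the two ends of the path.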